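I start with the drawing: `C[c:8]1[n:11][n:9][cH:10][n:6][n:1]1.CO[C:5]#[C:7]C>>CO[C:5]1=[C:7](C)[C@@H:10]2[N:9]=[N:11][C@@:8]1(C)[N:1]=[N:6]2`. On the left stands a six-membered ring of four nitrogens and two carbons. C8 carries a methyl group. C10, across the ring from it, carries a hydrogen. N1 and N11 are the neighbours of C8, and N6 and N9 are the neighbours of C10. In the other molecule, C5 carries a methoxy group and C7 carries a methyl group. C5 and C7 are joined by a triple bond.

Two bonds form: C8-C5 and C10-C7. The methyl-bearing ring carbon meets the methoxy-bearing alkyne carbon, and the ring carbon with the hydrogen meets the alkyne carbon with the methyl group. As drawn, from left to right, this step is a Diels-Alder reaction of an azine with an alkyne.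

I read the product next. Nothing leaves, and every atom of both molecules is still there. C8 now holds its methyl group, C5, N1 and N11. C10 holds its hydrogen, C7, N6 and N9. Three two-atom bridges join these two carbons: N1-N6, N11-N9 and C5-C7. Each of the three is drawn as a double bond.

Now the energies. The saddle point and the minima on both sides were optimised at B3LYP-D3(BJ)/def2-SVP. Every other level is a single point on those geometries. What does the barrier come to? How far does that number differ from one level to the next? And what becomes of the reaction energy on the same geometries?

I fix the convention here: here the level is B3LYP-D3(BJ)/def2-SVP in the gas phase, energies are told in electronic energy and a barrier is measured from the separated molecules, save where something else is named.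

I take the shifts in turn, and I begin with the dispersion term. At B3LYP-D3(BJ)/def2-SVP, in electronic energy, the D3(BJ) dispersion term lowers the barrier, counted from the separated molecules, by 9.8 kcal/mol. I move on to the next level. Going from B3LYP-D3(BJ)/def2-SVP to M06-2X/6-311+G(d,p)//B3LYP-D3(BJ)/def2-SVP, in electronic energy in the gas phase, raises the barrier, counted from the separated molecules, by 3.0 kcal/mol. One level remains. Going from B3LYP-D3(BJ)/def2-SVP to ωB97X-D/def2-TZVP//B3LYP-D3(BJ)/def2-SVP, in electronic energy in the gas phase, raises the barrier, counted from the separated molecules, by 7.1 kcal/mol.

With the shifts written down, I turn to the barriers themselves, in the same order. On the geometries optimised at B3LYP-D3(BJ)/def2-SVP, the saddle point's and those of the minima on both sides, the barrier in electronic energy above the separated molecules in the gas phase comes to 13.1 kcal/mol at B3LYP-D3(BJ)/def2-SVP, 22.9 kcal/mol at B3LYP/def2-SVP, 16.1 kcal/mol at M06-2X/6-311+G(d,p) and 20.2 kcal/mol at ωB97X-D/def2-TZVP.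

The other end of the path is still open. Where does the product lie relative to the separated molecules? I keep the same order of levels. My list opens with a reaction energy that comes to -43.2 kcal/mol in electronic energy between the separate, relaxed molecules of the two sides at B3LYP-D3(BJ)/def2-SVP in the gas phase. Next comes a reaction energy that comes to -33.4 kcal/mol in electronic energy between the separate, relaxed molecules of the two sides at B3LYP/def2-SVP//B3LYP-D3(BJ)/def2-SVP in the gas phase. The third entry is a reaction energy that comes to -43.2 kcal/mol in electronic energy between the separate, relaxed molecules of the two sides at M06-2X/6-311+G(d,p)//B3LYP-D3(BJ)/def2-SVP in the gas phase. I close the list with a reaction energy that comes to -41.3 kcal/mol in electronic energy between the separate, relaxed molecules of the two sides at ωB97X-D/def2-TZVP//B3LYP-D3(BJ)/def2-SVP in the gas phase.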